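Notes on one saddle point, starting from the drawing: `C[S:6]C.C1C[CH:2]([Cl:1])C1>>C[S+:6](C)[CH:2]1CCC1.[Cl-:1]`. On the left, S6 sits between two methyl groups and carries no formal charge. The alkyl halide `[Cl:1][CH:2]1CCC1` is a four-membered carbon ring with one chlorine on it. C2 is the ring carbon holding Cl1, it keeps one hydrogen, and both its ring neighbours are methylene groups. On the right, S6 holds three carbons and a formal positive charge, and Cl1 stands alone as chloride with a formal negative charge. Reading the two sides against each other, S6-C2 forms and C2-Cl1 breaks, and the ring stays closed. As drawn, from left to right, this step is a bimolecular alkylation of a sulfide by an alkyl halide to a sulfonium salt.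

What I want pinned down for later: how high is the saddle point between these two sides? Above what zero is that height counted, and in which kind of energy? And with the structures held fixed, how far apart do the numbers from different levels of theory lie?

Here, barriers are counted from the separated molecules; unless something else is named they are given in electronic energy, in a conductor-like polarizable continuum model of acetonitrile, at ωB97M-V/def2-TZVP//B3LYP-D3(BJ)/ma-def2-SVP (with p functions on hydrogen); the geometries were optimised in that medium too. Counted that way, the calculation arrives at a barrier of 25.5 kcal/mol in electronic energy above the separated molecules at ωB97M-V/def2-TZVP//B3LYP-D3(BJ)/ma-def2-SVP (with p functions on hydrogen) in a conductor-like polarizable continuum model of acetonitrile.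

The level of theory is the one thing I change now, and the geometries stay as they are. With the saddle point and the minima on both sides kept as optimised at B3LYP-D3(BJ)/ma-def2-SVP (with p functions on hydrogen), the barrier in electronic energy above the separated molecules in a conductor-like polarizable continuum model of acetonitrile comes to 16.6 kcal/mol at B3LYP-D3(BJ)/ma-def2-SVP (with p functions on hydrogen), 19.6 kcal/mol at B3LYP-D3(BJ)/def2-TZVP, 23.9 kcal/mol at PBE0-D3(BJ)/def2-TZVP, 26.3 kcal/mol at ωB97X-D/def2-TZVP and 25.5 kcal/mol at ωB97M-V/def2-TZVP.

Where does the step lead? The calculation has a reaction energy in electronic energy between the minima at the two ends of the path at B3LYP-D3(BJ)/ma-def2-SVP (with p functions on hydrogen) in a conductor-like polarizable continuum model of acetonitrile that comes to -8.3 kcal/mol. The step ends with a reaction energy in electronic energy between the minima at the two ends of the path at ωB97M-V/def2-TZVP//B3LYP-D3(BJ)/ma-def2-SVP (with p functions on hydrogen) in a conductor-like polarizable continuum model of acetonitrile that comes to -5.0 kcal/mol.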